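Study notes, one step. As drawn in `C[CH2:7][CH:3](COC(N)(N)O)[OH:2]>>NC(N)(O)OC[CH:3]=[O:2].C[CH3:7]`, C3 of the reactant bears the hydroxyl oxygen O2, one hydrogen, the methylene carbon C7 of an ethyl group, and a methylene arm that runs out to an ether oxygen. The reactant is a secondary alcohol, with H2 on O2. C7 carries two hydrogens and a methyl group. A class means here the same pattern of bonds that form, break or change their order, between the same elements; its members are steps of two public data sets, computed anew.

Beyond the ether oxygen stands one carbon with four heteroatoms on it: two amino groups, a hydroxyl group and the ether oxygen itself. That end of the molecule is drawn the same on both sides of the arrow, and so is the methylene arm. The reactant has no ring and no formal charge as drawn, and one molecule gives two.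

Four atoms carry the change: C3, O2, C7 and H2. The O2-H2 bond breaks, and the new C7-H2 bond forms. The C3-C7 bond breaks in the same step, and it is the one carbon-carbon bond on the list of changes. The C3-O2 bond rises to a double bond. Counting neighbours at C3: four in the reactant, three in the product, with the double bond to O2 taking up the valence that C3-C7 gave. At the saddle point the reacting atoms form a ring of four atoms, running C3, O2, H2, C7. What is new in the products: an aldehyde group at C3, with O2 as its carbonyl oxygen, and a separate ethane molecule, with the former H2 on C7.

Both barriers are electronic energies in the gas phase, counted from the minimum at the reactant end of the path, on geometries from B3LYP-D3(BJ)/def2-SVP. 86.1 kcal/mol at B3LYP/def2-SVP, 85.8 kcal/mol at B3LYP-D3(BJ)/def2-SVP: this step's barrier moves by -0.3 kcal/mol between the two. Eight of ten of the 194 steps of its class computed alike show a move between -0.4 kcal/mol and +0.4 kcal/mol, with a median of 0.0 kcal/mol: this step lies inside that span. The class's median move, 0.0 kcal/mol, is small: what counts on a next step of this class computed alike is the allowance: the barrier at B3LYP/def2-SVP with the median added came within 0.4 kcal/mol of the barrier at B3LYP-D3(BJ)/def2-SVP in eight of ten or more of these steps. For this step the sum is 86.1 kcal/mol and the barrier at B3LYP-D3(BJ)/def2-SVP 85.8 kcal/mol: 0.3 kcal/mol apart, within the allowance; without the median added the miss is 0.3 kcal/mol; this step is one of the 194 steps counted.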